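`O=[N+]([O-])/[CH:7]=[CH:2]/[CH:5]=[CH2:6].C[C:9](C)=[CH:3]C(=O)C(F)(F)F`

A nitro group sits on C7 of `O=[N+]([O-])/[CH:7]=[CH:2]/[CH:5]=[CH2:6]`, and C7 is joined to C2; at the other end of that chain of four carbons stands C6, a methylene end. In `C[C:9](C)=[CH:3]C(=O)C(F)(F)F` the trifluoroacetyl group sits on C3, while C9, at the other end of the double bond, carries two methyl groups. The product is drawn as `C[C:9]1(C)[CH2:6][CH:5]=[CH:2][C@@H:7]([N+](=O)[O-])[C@@H:3]1C(=O)C(F)(F)F`.

The step drawn here, read from left to right, is a Diels-Alder reaction.

Which bonds change? Reading the two sides against each other settles that. C6-C9 is a new bond, and C7-C3 is a new bond. C5-C2 rises to a double bond. C6-C5, C2-C7 and C9-C3 each drop to a single bond. The product as drawn has a six-membered ring made of C9, C6, C5, C2, C7 and C3. The nitro group and the trifluoroacetyl group stand on neighbouring ring carbons, and both methyl groups stand on C9, next to C3.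

Where do the geometries come from? The saddle point and the minima on both sides were optimised at B3LYP-D3(BJ)/def2-SVP in gas phase, and each other level named below is a single point on those geometries. At the saddle point the reacting atoms form a ring of six atoms, and the shape is exo, with the trifluoroacetyl carbonyl group s-cis to the C9-C3 double bond.

How high does this saddle point stand at its own level? What barrier does each other level give, and what reaction energy? How far does each barrier stand from the one at the geometry's own level?

Here the level is B3LYP-D3(BJ)/def2-SVP in the gas phase, energies are told in electronic energy and a barrier is measured from the separated molecules, save where something else is named. The step has a barrier that comes to 15.0 kcal/mol above the separated molecules, in electronic energy at B3LYP-D3(BJ)/def2-SVP in the gas phase. The first single point gives it a barrier that comes to 14.7 kcal/mol above the separated molecules, in electronic energy at B3LYP-D3(BJ)/6-31G(d)//B3LYP-D3(BJ)/def2-SVP in the gas phase. The second single point gives it a barrier that comes to 17.1 kcal/mol above the separated molecules, in electronic energy at M06-2X/6-31G(d)//B3LYP-D3(BJ)/def2-SVP in the gas phase. The third gives it a barrier that comes to 19.0 kcal/mol above the separated molecules, in electronic energy at M06-2X/6-311+G(d,p)//B3LYP-D3(BJ)/def2-SVP in the gas phase.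

Now the two sides of the step. The geometry's own level assigns the step a -40.0 kcal/mol reaction energy between the separate, relaxed molecules of the two sides, in electronic energy at B3LYP-D3(BJ)/def2-SVP in the gas phase. The first single point assigns it a -38.8 kcal/mol reaction energy between the separate, relaxed molecules of the two sides, in electronic energy at B3LYP-D3(BJ)/6-31G(d)//B3LYP-D3(BJ)/def2-SVP in the gas phase. The second assigns it a -47.4 kcal/mol reaction energy between the separate, relaxed molecules of the two sides, in electronic energy at M06-2X/6-31G(d)//B3LYP-D3(BJ)/def2-SVP in the gas phase. The third assigns it a -43.0 kcal/mol reaction energy between the separate, relaxed molecules of the two sides, in electronic energy at M06-2X/6-311+G(d,p)//B3LYP-D3(BJ)/def2-SVP in the gas phase.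

That leaves the distance between the barriers, taken in the same order. For the first single point, in electronic energy in the gas phase, the change from B3LYP-D3(BJ)/def2-SVP to B3LYP-D3(BJ)/6-31G(d)//B3LYP-D3(BJ)/def2-SVP moves the barrier, counted from the separated molecules, by 0.3 kcal/mol: the two values count as about the same. For the second, in electronic energy in the gas phase, the change from B3LYP-D3(BJ)/def2-SVP to M06-2X/6-31G(d)//B3LYP-D3(BJ)/def2-SVP raises the barrier, counted from the separated molecules, by 2.1 kcal/mol. For the third, in electronic energy in the gas phase, the change from B3LYP-D3(BJ)/def2-SVP to M06-2X/6-311+G(d,p)//B3LYP-D3(BJ)/def2-SVP raises the barrier, counted from the separated molecules, by 4.0 kcal/mol.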